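`C[C:8]#[N+:3][O-:2].CO[C@@H](C)[CH:4]=[O:9]`

Five atoms make up the ring in which the bonds change: C8, N3 and O2 of the one partner, C4 and O9 of the other. The step is drawn as `C[C:8]#[N+:3][O-:2].CO[C@@H](C)[CH:4]=[O:9]>>CO[C@@H](C)[C@@H:4]1[O:2][N:3]=[C:8](C)[O:9]1`. The step drawn here, read from left to right, is a 1,3-dipolar cycloaddition of a nitrile oxide to a carbonyl group.

In the nitrile oxide `C[C:8]#[N+:3][O-:2]`, C8 carries a methyl group and is joined to N3 by a triple bond; N3 bears the formal positive charge, and O2, the terminal oxygen, bears the formal negative charge. In the carbonyl partner `CO[C@@H](C)[CH:4]=[O:9]`, C4 carries one hydrogen and is doubly bonded to O9, and its neighbour is a stereocentre with a methoxy group and a methyl group. That neighbour is drawn with the same substituents in `CO[C@@H](C)[C@@H:4]1[O:2][N:3]=[C:8](C)[O:9]1`, where C4 is a stereocentre as well.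

Two bonds form, C8-O9 and O2-C4, and they close the ring: in the product, C4 is bound to O2 and O9, O2 to N3, and N3 to C8, with C8 bound to O9. O9-C4 drops to a single bond. C8-N3, drawn triple in the nitrile oxide, is drawn double in the product, and C8 keeps its methyl group.

The path is followed here from the reactant end. For the energies that come next, unless something else is named, an energy here is an electronic energy at B3LYP-D3(BJ)/def2-SVP in the gas phase, and a barrier is counted from the complex of the two partners. For the bonds, by bond order is meant the Wiberg bond order in the IAO basis, by charge the IAO charge. Along the path the bonds change in one stage.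

The atoms to watch are C8 and O9, and O2 and C4, the pairs that carry the new bonds: at 4% of the stretch of the path in which the bonds change the electronic energy at B3LYP-D3(BJ)/def2-SVP in the gas phase is 5.8 kcal/mol above the complex of the two partners, with C8-O9 at 2.48 Å (bond order 0.03), O2-C4 at 2.43 Å (0.08).

Where does the transition state lie on this stretch? The transition state comes at 44% of the stretch of the path in which the bonds change. What separates C8 from O9 and O2 from C4 at that point? At 44% of the stretch of the path in which the bonds change the electronic energy at B3LYP-D3(BJ)/def2-SVP in the gas phase is 15.1 kcal/mol above the complex of the two partners, with C8-O9 at 1.99 Å (bond order 0.29), O2-C4 at 2.08 Å (0.32). How far have the bond changes come there? Judged by how far the bond changes have come at the transition state, 31% on average (under 40% early, over 60% late), the transition state is early; the per cent of the stretch says where it lies on the way, which is another measure.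

How high does the transition state stand? The calculation arrives at a barrier of 15.1 kcal/mol in electronic energy above the complex of the two partners at B3LYP-D3(BJ)/def2-SVP in the gas phase. Beside it stands a barrier of 15.2 kcal/mol in electronic energy above the complex of the two partners at ωB97M-V/def2-TZVP//B3LYP-D3(BJ)/def2-SVP in the gas phase.

The bonds to look at now are the new ones, C8-O9 and O2-C4: at 99% of the stretch of the path in which the bonds change the electronic energy at B3LYP-D3(BJ)/def2-SVP in the gas phase is 23.7 kcal/mol below the complex of the two partners, with C8-O9 at 1.40 Å (bond order 1.00), O2-C4 at 1.54 Å (0.88). The point at 99% of that stretch is not the path's end: its energy stands 4.8 kcal/mol above the minimum at the product end of the path. The step as drawn carries a -28.5 kcal/mol reaction energy in electronic energy between the minima at the two ends of the path at B3LYP-D3(BJ)/def2-SVP in the gas phase. This step's reaction energy is better taken from ωB97M-V/def2-TZVP, which on the same geometries gives -36.8 kcal/mol.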